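In the reaction as drawn, `C[C:5](O)([NH:6][CH2:2]N)[CH3:3]>>C[C-:5](O)/[NH+:6]=[CH:2]/N.[CH4:3]`, the reacting atom C5 of the single reactant carries a hydroxyl group, two methyl groups, one of them C3, and the secondary amine nitrogen N6, while C2, the next carbon along from N6, carries a primary amino group and two hydrogens, one of them H2. Sorted by what happens to the bonds, this step stands with steps that start from one molecule, from two public data sets, recomputed at one level, in which likewise a carbon-hydrogen bond forms, a carbon-carbon bond breaks, a carbon-hydrogen bond breaks and a carbon-nitrogen single bond becomes a double bond. The class takes in which changing bonds share an atom and leaves out all else in a structure; in size the members go up to 10 non-hydrogen atoms. The reactant is an open-chain amino alcohol, and the atoms C3, C5, N6 and C2 lie in that order along its chain, with one hydrogen of its own on N6. One molecule gives two. H2 leaves C2 and ends on C3: the C2-H2 bond breaks and the C3-H2 bond forms. The C5-C3 bond breaks as well, and C3 departs with H2 as methane, `C`. What is new in the other product, `C[C-:5](O)/[NH+:6]=[CH:2]/N`, is a double bond between N6 and C2 and a pair of formal charges: N6 is drawn positive and keeps its hydrogen, C2 bears one hydrogen and the amino group, and C5 is drawn negative, with the hydroxyl group and the other methyl group on it. One level throughout, B3LYP-D3(BJ)/def2-SVP, gas phase, geometries and harmonic frequencies included; in this class one molecule passes through the saddle point; each barrier is taken from the minimum at the reactant end of the path. No vibration is ever at rest; what all of them keep at absolute zero is the zero-point energy, and its change enters the barrier. A correction of -6.4 kcal/mol leads from this step's barrier of 73.0 kcal/mol in electronic energy to 66.6 kcal/mol with zero-point energy. -5.8 kcal/mol is the median correction over 69 of the class's steps, and -6.5 kcal/mol to -4.4 kcal/mol holds four in five of them; the step told here lies inside that range. With 5.8 kcal/mol taken off, the electronic barrier met the barrier with zero-point energy within 1.4 kcal/mol in at least four of five counted steps; the same serves for a further step of the class. For this step the median correction gives 67.2 kcal/mol, the computed barrier 66.6 kcal/mol: a gap of 0.6 kcal/mol, inside the margin.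

How often such an estimate holds was counted on some computed cases of the class; for further cases it may hold less often.

This step's electronic barrier is better taken from ωB97M-V/def2-TZVP, which on the same geometries gives 82.6 kcal/mol.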